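`C/[CH:9]=[S+:5]/[O-:2].C[C:3]#[C:8]c1ccoc1>>C[C@H:9]1[S:5][O:2][C:8](c2ccoc2)=[C:3]1C`

`COC/[CH:9]=[S+:5]/[O-:2].C[C:3]#[C:8]c1ccoc1>>COC[C@H:9]1[S:5][O:2][C:8](c2ccoc2)=[C:3]1C`

One class holds both reactions shown: taken from left to right as drawn, either one is a 1,3-dipolar cycloaddition of a sulfine (a thiocarbonyl oxide) to an alkyne.

Both reactions share one alkyne: C3 and C8 are joined by a triple bond, C3 carries a methyl group and C8 a furan ring. On the left-hand side of the methyl member and of the methoxymethyl member, this alkyne stands beside a separate sulfine, in which C9 is double-bonded to S5 and S5 bears O2, with a positive formal charge on S5 and a negative one on O2. The right-hand side of each is a single molecule with a five-membered ring of C9, S5, O2, C8 and C3. Two bonds are new there: C9-C3 and O2-C8. The C9-S5 double bond drops to a single bond, the triple bond C3-C8 is a double bond on the right-hand side, and the formal charges on S5 and O2 are gone. The two members differ in the group on C9 alone: a methyl group in the methyl member, a methoxymethyl group in the methoxymethyl member. On both sides of each reaction that group sits directly on C9, an atom whose bonds change; in the methoxymethyl member its methylene carbon is the atom bonded to C9, with the ether oxygen one atom further off.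

A reaction energy is, for both members, the difference between the separate, relaxed molecules of the two sides, left-hand side subtracted from right-hand side; only the kind of energy changes; level and medium stay B3LYP-D3(BJ)/def2-SVP and the gas phase; neither kind of energy has structures of its own: structures and harmonic frequencies are those of B3LYP-D3(BJ)/def2-SVP; two reaction energies within 1.0 kcal/mol of each other are too close to call; otherwise the more negative one is named as the lower; each free energy is that of ideal gases at 1 atm and 298.15 K; two molecules end as one in both reactions: translation and rotation are given up for vibration, a loss of entropy that the free energy counts and the electronic energy does not. Taken in electronic energy, the reaction energy is -60.8 kcal/mol in the methyl member's case and -62.7 kcal/mol in the methoxymethyl member's, so that the methoxymethyl member lies 1.9 kcal/mol lower. The methyl member has a reaction energy of -42.5 kcal/mol in free energy, the methoxymethyl member one of -43.9 kcal/mol; the methoxymethyl member's reaction energy is the lower of the two, by 1.4 kcal/mol. The difference, the methoxymethyl member's reaction energy less the methyl member's, is what a formal exchange would cost or give: the methoxymethyl member's reaction forwards together with the methyl member's backwards. As the kind of energy changes, the methyl member's reaction energy shifts by +18.3 kcal/mol, the methoxymethyl member's by +18.8 kcal/mol; that takes the difference from -1.9 kcal/mol to -1.4 kcal/mol: a change of 0.5 kcal/mol. For this class the count runs over 566 pairs, which draw on 461 reactions: one reaction energy shifts by 17.2 kcal/mol and a pair's difference by 0.6 kcal/mol (median sizes); in eight pairs out of ten the difference changes by 1.0 kcal/mol at most; 435 pairs can be ranked in electronic energy, and in free energy the ranking is unchanged in 403, reversed in none and lost, as too close, in 32; this pair is part of that count. Looking ahead to the next pair of this class, the difference in electronic energy is kept as the estimate in free energy, with 1.0 kcal/mol either way covering eight cases out of ten; the lower member stays the lower in 403 of 435 pairs that can be ranked; single reaction energies are shifted at least twice as much, 17.2 kcal/mol against 0.6 kcal/mol in the median; the accuracy of the harmonic treatment is not what these counts test. The rule, applied to this pair, misses by 0.5 kcal/mol, within the 1.0 kcal/mol allowed; in electronic energy as in free energy, the lower reaction energy belongs to the methoxymethyl member.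

How often such an estimate holds was counted on some computed cases of the class; for further cases it may hold less often.

A basis as small as def2-SVP describes oxidised sulfur poorly. B3LYP-D3(BJ)/def2-SVP puts the electronic reaction energies too low: on the same geometries ωB97M-V/def2-TZVP gives -49.5 kcal/mol for the methyl member and -50.5 kcal/mol for the methoxymethyl member.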